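The exam question asks for the course of the reaction `C[S:9]C1CC1.C1CC1[C:7](=[O:5])[O:2][OH:6]>>C[S@@:9](C1CC1)=[O:6].C1CC1[C:7]([OH:5])=[O:2]`, bond by bond, and for the height of its barrier.

S9 is the sulfur atom of one partner, and it carries two groups: a methyl group and a cyclopropyl group. It bears no oxygen as drawn. The other partner has a cyclopropyl group on C7. C7 also bears O5 through a double bond and O2 through a single bond. O2 is joined to O6, and O6 carries H6, so the chain runs from C7 through O2 and O6 to H6. Each partner holds one ring of three carbons. As drawn, from left to right, this step is an oxidation of a sulfide or thiophene at sulfur by a peracid.

Reading the two sides of the reaction against each other gives the bonds at stake. S9-O6 forms, and H6-O5 forms. O6-H6 breaks, and O6-O2 breaks. On the right, O6 is bonded to S9 alone, the former H6 is bonded to O5, and C7 still holds both O2 and O5. O2-C7 rises to a double bond, and C7-O5 drops to a single bond. The methyl group and both rings keep their bonds as drawn. What stays open is how these changes share out along the path and how high the path stands.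

In the calculation, barriers are counted from the complex of the two partners; unless something else is named they are given in electronic energy, in the gas phase, at B3LYP-D3(BJ)/def2-SVP. In the same way, by bond order is meant the Wiberg bond order in the IAO basis, by charge the IAO charge.

Following S9, O6, O2 and H6 along the path, one finds that 1% into the stretch of the path in which the bonds change, the electronic energy at B3LYP-D3(BJ)/def2-SVP in the gas phase stands at 6.9 kcal/mol above the complex of the two partners; S9-O6 is 2.54 Å long (bond order 0.10), H6-O5 is 1.80 Å long (0.08), O6-H6 is 0.99 Å long (0.76), O6-O2 is 1.49 Å long (0.88).

Where does the transition state lie? The transition state comes at 34% of the stretch of the path in which the bonds change. Judged by how far the bond changes have come at the transition state, 24% on average (under 40% early, over 60% late), the transition state is early; the per cent of the stretch says where it lies on the way, which is another measure.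

How high does the path stand there? The calculation gives a barrier in electronic energy above the complex of the two partners at B3LYP-D3(BJ)/def2-SVP in the gas phase that comes to 11.7 kcal/mol. Beside it stands a barrier in electronic energy above the complex of the two partners at ωB97M-V/def2-TZVP//B3LYP-D3(BJ)/def2-SVP in the gas phase that comes to 19.7 kcal/mol.

The path runs in one stage.

Do the bonds change together or one after the other? Along the path O6-O2 changes before H6-O5, and along the path O6-H6 lags behind S9-O6. For the two bonds at H6, along the path H6-O5 and O6-H6 change together.

Which bonds have come further at the transition state? At the transition state, S9-O6 is further along than H6-O5, and at the transition state, O6-O2 is further along than O6-H6.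

Back at S9-O6 and O6-O2, the computed path shows that 51% into the stretch of the path in which the bonds change, the electronic energy at B3LYP-D3(BJ)/def2-SVP in the gas phase stands at 10.1 kcal/mol above the complex of the two partners; S9-O6 is 2.02 Å long (bond order 0.60), H6-O5 is 1.66 Å long (0.15), O6-H6 is 1.02 Å long (0.71), O6-O2 is 1.97 Å long (0.35).

The point at 51% of that stretch is not the path's end: its energy stands 52.5 kcal/mol above the minimum at the product end of the path. Next comes a reaction energy of -42.4 kcal/mol in electronic energy between the minima at the two ends of the path at B3LYP-D3(BJ)/def2-SVP in the gas phase. Oxidised sulfur needs a larger basis than def2-SVP. For steps of this kind the more reliable ωB97M-V/def2-TZVP puts the reaction energy about 10 kcal/mol lower than B3LYP-D3(BJ)/def2-SVP does, which would make it about -52 kcal/mol for this step.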